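What has to happen is written in `COC(=O)O[c:2]1nc[cH:4][n:6][n:9]1.Clc1cccc([C:1]#[CH:7])c1>>COC(=O)O[c:2]1nc[cH:4][cH:7][c:1]1-c1cccc(Cl)c1.[N:6]#[N:9]`: C2-C1 and C4-C7 have to form, and C2-N9 and N6-C4 have to break. As drawn, from left to right, this step is a Diels-Alder reaction of a triazine or pyridazine with an alkyne in which dinitrogen leaves in the same kinetic step. From the saddle point the path followed at this level leads down to the aromatic ring and dinitrogen and passes the bicyclic adduct's geometry without stopping at a minimum.

The triazine partner, `COC(=O)O[c:2]1nc[cH:4][n:6][n:9]1`, is a six-membered ring of three nitrogens and three carbons. Two of those nitrogens, N6 and N9, stand side by side. C2 carries a methyl carbonate group, attached through oxygen, and has N9 on one side and the third ring nitrogen on the other. C4 carries a hydrogen and has N6 on one side and the remaining ring carbon, also with a hydrogen, on the other. C2 and C4 stand opposite each other across the ring, with N6 and N9 between them on one side.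

The alkyne, `[CH:7]#[C:1]c1cccc(Cl)c1`, is a terminal one. C7 carries a hydrogen, and C1 carries a phenyl ring with a chlorine meta to the alkyne.

What is new in `COC(=O)O[c:2]1nc[cH:4][cH:7][c:1]1-c1cccc(Cl)c1` is a pyridine, a six-membered ring with one nitrogen. In that ring C2, with its carbonate group, is bonded to C1, which bears the chlorophenyl ring, and C7, with its hydrogen, is bonded to C4. The old triple bond between C1 and C7 is now a ring bond. N6 and N9 leave as `N#N`.

Counted from the separated molecules: electronic energies, gas phase, geometries from B3LYP-D3(BJ)/def2-SVP throughout. From M06-2X/def2-TZVP to ωB97M-V/def2-TZVP this step's barrier goes from 23.5 kcal/mol to 23.1 kcal/mol: by -0.4 kcal/mol. Over 296 steps of the class, computed alike, that change has a median of -0.5 kcal/mol; its middle eight tenths run from -1.0 kcal/mol to -0.1 kcal/mol: this step lies inside that span. At -0.5 kcal/mol the class's median move adds little, so the allowance matters most; the barrier at ωB97M-V/def2-TZVP of a next step computed alike is estimated by its barrier at M06-2X/def2-TZVP with the class's median added, give or take 0.5 kcal/mol: of the steps counted, eight of ten or more bear that out. With nothing added this step's barrier at M06-2X/def2-TZVP lies 0.4 kcal/mol from the one at ωB97M-V/def2-TZVP; the class's median brings it to 23.0 kcal/mol, which is 0.1 kcal/mol off: within the allowance. None of the 296 steps counted is this step.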